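`CC[C:6](=[CH:8]/[CH:5]=[CH2:1])/[CH:4]=[CH:9]\[CH3:7]`

Ethyl on C6 in one molecule, methyl on C6 in the other: that is the single change between `C=C/C=C(\C=C/C)CC` and `C=C/C=C(C)\C=C/C`. Everything else in the two structures is identical, and so is the reaction. In the ethyl member it reads `CC[C:6](=[CH:8]/[CH:5]=[CH2:1])/[CH:4]=[CH:9]\[CH3:7]>>CC[C:6](/[CH:8]=[CH:5]\[CH3:1])=[CH:4]/[CH:9]=[CH2:7]`, and the methyl member has the same labels. H7 leaves C7 and arrives at C1, the two ends of a chain of seven carbon atoms: C7, C9, C4, C6, C8, C5 and C1. H7-C7 breaks and H7-C1 forms. Along the chain, C7-C9, C4-C6 and C8-C5 rise to double bonds, while C9-C4, C6-C8 and C5-C1 drop to single bonds.

The varied group therefore sits on an atom that neither takes nor gives up the hydrogen. C6 is the middle atom of the chain, three bonds from C7 and three bonds from C1, and it has a part in the reaction through its two chain bonds. What does exchanging the group at that position do to the barrier? Does it touch how far the two bonds to the hydrogen have come at the transition state, or the charges on the atoms involved?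

Energies are given in electronic energy at ωB97M-V/def2-TZVP//B3LYP-D3(BJ)/def2-SVP in the gas phase, unless something else is named, and a barrier is counted from the reactant at its lowest located minimum. For this hydrogen shift, going from the ethyl member to the methyl member lowers the barrier in electronic energy above the reactant at its lowest located minimum at ωB97M-V/def2-TZVP//B3LYP-D3(BJ)/def2-SVP in the gas phase by 1.8 kcal/mol, from 28.5 kcal/mol to 26.7 kcal/mol.

Now the transition state of each member. By bond order is meant the Wiberg bond order in the IAO basis, by charge the IAO charge, at B3LYP-D3(BJ)/def2-SVP. Take H7-C7, the bond that breaks, and then H7-C1, the bond that forms. How do the two stand with ethyl on C6? In the calculation, H7-C7 and H7-C1 are about equally far along at the transition state of the ethyl member. And with methyl on C6? Here, at the transition state of the methyl member, H7-C7 and H7-C1 are about equally far along. Set side by side, the two members are about the same in the share of its change in bond order that H7-C1 has made, the share of its change in bond order that H7-C7 has made, the charge on H7, the charge on C7 and the charge on C1, all at the transition state. As for the place of the saddle point on the path, the transition state is central in both members.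

Where does the step end? Each product is drawn as the same structure as its reactant, and the reaction energy in electronic energy between the separate, relaxed molecules of the two sides at ωB97M-V/def2-TZVP//B3LYP-D3(BJ)/def2-SVP in the gas phase for the ethyl member, 0.0 kcal/mol, and that for the methyl member, 0.0 kcal/mol, are about the same. For the reader who wishes to see how far the effect of the group hangs on the method, the barrier in electronic energy above the reactant at its lowest located minimum at B3LYP-D3(BJ)/def2-SVP in the gas phase for the ethyl member, 20.9 kcal/mol, and that for the methyl member, 21.0 kcal/mol, are about the same.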